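The chain in `C/[C:1]([CH3:2])=[CH:9]/[CH:7]=[N:8]/C(F)(F)F>>C[C:1](=[CH2:2])/[CH:9]=[CH:7]\[NH:8]C(F)(F)F` carries a trifluoromethyl group on N8 and a hydrogen on C7, while C1 bears two methyl groups, one of them C2 with its hydrogen H2. As drawn, from left to right, this step is a [1,5] sigmatropic shift of hydrogen from a methyl group, cis to the imine carbon and facing the lone pair of nitrogen, to the nitrogen of a 1-azadiene, giving a dienamine. H2-N8 forms and H2-C2 breaks. C2-C1 rises to a double bond and C9-C7 rises to a double bond, while C1-C9 drops to a single bond and C7-N8 drops to a single bond.

The forecaster reasoned that a cyclic arrangement with H2-C2 partly broken and H2-N8 partly formed should make the shift slow. The nitrogen lone pair should help a little as a hydrogen acceptor. The trifluoromethyl group on N8 should pull electron density from the nitrogen and make it a poorer acceptor. The forecaster concluded that the barrier should return toward that of the all-carbon case. For the end of the step, the forecaster reasoned that the imine double bond with H2-C2 should be worth more than a carbon-carbon double bond with H2-N8. The trifluoromethyl group should also keep the donation of the amino lone pair into the diene weak. Loss of alkene substitution at the new methylene end should cost further. The gain of a conjugated diene should offset only part of this. The forecaster concluded that the step should be uphill.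

Energies now enter the argument, and energies are given in electronic energy at ωB97M-V/def2-TZVP//B3LYP-D3(BJ)/def2-SVP in the gas phase, unless something else is named, and a barrier is counted from the reactant at its lowest located minimum. For the saddle point of this shift, the calculation gives a barrier in electronic energy above the reactant at its lowest located minimum at ωB97M-V/def2-TZVP//B3LYP-D3(BJ)/def2-SVP in the gas phase that comes to 31.5 kcal/mol. As to the height of that saddle point, the blind forecast of 36.0 kcal/mol for the barrier in electronic energy above the reactant at its lowest located minimum at ωB97M-V/def2-TZVP//B3LYP-D3(BJ)/def2-SVP in the gas phase was 4.5 kcal/mol too high.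

The same saddle point can be quoted in other kinds of energy. Next comes a barrier in electronic energy with zero-point energy above the reactant at its lowest located minimum at ωB97M-V/def2-TZVP//B3LYP-D3(BJ)/def2-SVP in the gas phase that comes to 28.5 kcal/mol. Enthalpy stands beside it, as a barrier in enthalpy above the reactant at its lowest located minimum at ωB97M-V/def2-TZVP//B3LYP-D3(BJ)/def2-SVP in the gas phase that comes to 27.9 kcal/mol. Free energy brings a barrier in free energy (harmonic, 1 atm) above the reactant at its lowest located minimum at ωB97M-V/def2-TZVP//B3LYP-D3(BJ)/def2-SVP in the gas phase that comes to 28.6 kcal/mol. The standard state of a dissolved species fixes the concentration at which its free energy is counted. The molar standard state gives a barrier in free energy (harmonic, 1 M) above the reactant at its lowest located minimum at ωB97M-V/def2-TZVP//B3LYP-D3(BJ)/def2-SVP in the gas phase that comes to 28.6 kcal/mol. The treatment of low modes brings a barrier in free energy (low modes after Grimme, 1 atm) above the reactant at its lowest located minimum at ωB97M-V/def2-TZVP//B3LYP-D3(BJ)/def2-SVP in the gas phase that comes to 28.9 kcal/mol. Its molar counterpart is a barrier in free energy (low modes after Grimme, 1 M) above the reactant at its lowest located minimum at ωB97M-V/def2-TZVP//B3LYP-D3(BJ)/def2-SVP in the gas phase that comes to 28.9 kcal/mol.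

The geometries can also stay fixed while the level of theory changes. Across the levels, the barrier in electronic energy above the reactant at its lowest located minimum in the gas phase, always with the saddle point and the minima on both sides as optimised at B3LYP-D3(BJ)/def2-SVP, comes to 27.6 kcal/mol at B3LYP-D3(BJ)/def2-SVP, 30.2 kcal/mol at B3LYP-D3(BJ)/def2-TZVP, 30.8 kcal/mol at M06-2X/6-311+G(d,p), 31.2 kcal/mol at ωB97X-D/def2-TZVP and 31.5 kcal/mol at ωB97M-V/def2-TZVP. Taken one at a time, set against B3LYP-D3(BJ)/def2-SVP, B3LYP-D3(BJ)/def2-TZVP//B3LYP-D3(BJ)/def2-SVP raises the barrier, counted from the reactant at its lowest located minimum, by 2.6 kcal/mol, both in electronic energy in the gas phase. In the same way, set against B3LYP-D3(BJ)/def2-SVP, M06-2X/6-311+G(d,p)//B3LYP-D3(BJ)/def2-SVP raises the barrier, counted from the reactant at its lowest located minimum, by 3.2 kcal/mol, both in electronic energy in the gas phase. The third comparison runs alike: set against B3LYP-D3(BJ)/def2-SVP, ωB97X-D/def2-TZVP//B3LYP-D3(BJ)/def2-SVP raises the barrier, counted from the reactant at its lowest located minimum, by 3.6 kcal/mol, both in electronic energy in the gas phase.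

Continuum models of a medium come last, and going from the gas phase to a conductor-like polarizable continuum model of acetonitrile at B3LYP-D3(BJ)/def2-SVP, in electronic energy, raises the barrier, counted from the reactant at its lowest located minimum, by 2.3 kcal/mol. Then going from the gas phase to the SMD (solvation model based on density) continuum model of acetonitrile at B3LYP-D3(BJ)/def2-SVP, in electronic energy, raises the barrier, counted from the reactant at its lowest located minimum, by 2.3 kcal/mol. A further medium enters next, and going from the gas phase to a conductor-like polarizable continuum model of toluene at B3LYP-D3(BJ)/def2-SVP, in electronic energy, raises the barrier, counted from the reactant at its lowest located minimum, by 1.2 kcal/mol. Last, going from the gas phase to the SMD (solvation model based on density) continuum model of toluene at B3LYP-D3(BJ)/def2-SVP, in electronic energy, moves the barrier, counted from the reactant at its lowest located minimum, by 0.8 kcal/mol, which counts as about the same.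

What remains is where the step leads. The step ends with a reaction energy of 3.4 kcal/mol in electronic energy between the minima at the two ends of the path at ωB97M-V/def2-TZVP//B3LYP-D3(BJ)/def2-SVP in the gas phase. The path also has a reaction energy of 3.7 kcal/mol in electronic energy between the minima at the two ends of the path at B3LYP-D3(BJ)/def2-SVP in the gas phase. The two sides have a reaction energy of 4.9 kcal/mol in electronic energy between the separate, relaxed molecules of the two sides at ωB97M-V/def2-TZVP//B3LYP-D3(BJ)/def2-SVP in the gas phase. The blind forecast of 5.0 kcal/mol for the reaction energy in electronic energy between the separate, relaxed molecules of the two sides at ωB97M-V/def2-TZVP//B3LYP-D3(BJ)/def2-SVP in the gas phase was 0.1 kcal/mol too high, which counts as a hit.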